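Look at the labels in `CC[C:10]([CH-:8][N+:1](C)(C)[CH2:6][CH:7]=[CH2:5])=[O:9]>>CC[C:10]([C@H:8]([CH2:5][CH:7]=[CH2:6])[N:1](C)C)=[O:9]`: C5-C8 has to be made, and C6-N1 has to be broken. What do you see on the left? C8 carries the formal negative charge, and it is bonded to N1, which carries the formal positive charge and two methyl groups. C8 is also bonded to the carbonyl carbon C10. From N1 the allyl chain runs through C6 and C7 to the terminal carbon C5. And on the right? N1 is a neutral nitrogen that stays on C8, and the chain now hangs on C8 by C5, its former terminal carbon. What becomes of the double bond? C5-C7 drops to a single bond, and C7-C6 rises to a double bond.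

The step drawn here, read from left to right, is a [2,3]-sigmatropic rearrangement of an allylic sulfonium or ammonium ylide.

Where do the geometries come from? The saddle point and the minima on both sides were optimised at B3LYP-D3(BJ)/def2-SVP, and every other level in this case is a single point on those geometries. Two questions are open for you. How high is the barrier at each level? How far does the number differ from one level to another? Keep in mind that unless something else is named, an energy here is an electronic energy at B3LYP-D3(BJ)/def2-SVP in the gas phase and a barrier is counted from the reactant at its lowest located minimum.

Take the shifts one at a time. Begin with the level that keeps the name of the functional and swaps the basis set.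

In electronic energy in the gas phase, the change from B3LYP-D3(BJ)/def2-SVP to B3LYP-D3(BJ)/6-31G(d)//B3LYP-D3(BJ)/def2-SVP moves the barrier, counted from the reactant at its lowest located minimum, by 0.0 kcal/mol: the two values count as about the same.

Now change both names at once, the functional and the basis set.

In electronic energy in the gas phase, the change from B3LYP-D3(BJ)/def2-SVP to M06-2X/def2-TZVP//B3LYP-D3(BJ)/def2-SVP raises the barrier, counted from the reactant at its lowest located minimum, by 8.3 kcal/mol.

The next level has that same basis set under another functional.

In electronic energy in the gas phase, the change from B3LYP-D3(BJ)/def2-SVP to PBE0-D3(BJ)/def2-TZVP//B3LYP-D3(BJ)/def2-SVP raises the barrier, counted from the reactant at its lowest located minimum, by 4.0 kcal/mol.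

One functional name remains, and it comes twice, at first with the basis set of the geometry.

In electronic energy in the gas phase, the change from B3LYP-D3(BJ)/def2-SVP to ωB97X-D/def2-SVP//B3LYP-D3(BJ)/def2-SVP raises the barrier, counted from the reactant at its lowest located minimum, by 7.4 kcal/mol.

And with the basis set of the two levels you have just met?

In electronic energy in the gas phase, the change from B3LYP-D3(BJ)/def2-SVP to ωB97X-D/def2-TZVP//B3LYP-D3(BJ)/def2-SVP raises the barrier, counted from the reactant at its lowest located minimum, by 7.5 kcal/mol.

What are the barriers themselves, in that same order?

One set of structures, the saddle point and the minima on both sides as optimised at B3LYP-D3(BJ)/def2-SVP, gives a barrier in electronic energy above the reactant at its lowest located minimum in the gas phase of 8.6 kcal/mol at B3LYP-D3(BJ)/def2-SVP, 8.6 kcal/mol at B3LYP-D3(BJ)/6-31G(d), 16.9 kcal/mol at M06-2X/def2-TZVP, 12.6 kcal/mol at PBE0-D3(BJ)/def2-TZVP, 16.0 kcal/mol at ωB97X-D/def2-SVP and 16.1 kcal/mol at ωB97X-D/def2-TZVP.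

Now the other end of the path, with the product `C=CC[C@@H](C(=O)CC)N(C)C` set against the reactant `C=CC[N+](C)(C)[CH-]C(=O)CC`. What does the whole step come to at each level? For the level of the geometry, the calculation gives a reaction energy of -30.9 kcal/mol at B3LYP-D3(BJ)/def2-SVP in the gas phase, in electronic energy, between the reactant and the product, each at its lowest located minimum. Swap the basis set and you have a reaction energy of -30.9 kcal/mol at B3LYP-D3(BJ)/6-31G(d)//B3LYP-D3(BJ)/def2-SVP in the gas phase, in electronic energy, between the reactant and the product, each at its lowest located minimum. Change both names and you have a reaction energy of -28.8 kcal/mol at M06-2X/def2-TZVP//B3LYP-D3(BJ)/def2-SVP in the gas phase, in electronic energy, between the reactant and the product, each at its lowest located minimum. Under the next functional, with that same basis set, stands a reaction energy of -29.6 kcal/mol at PBE0-D3(BJ)/def2-TZVP//B3LYP-D3(BJ)/def2-SVP in the gas phase, in electronic energy, between the reactant and the product, each at its lowest located minimum. The remaining two levels carry a reaction energy of -33.5 kcal/mol at ωB97X-D/def2-SVP//B3LYP-D3(BJ)/def2-SVP in the gas phase, in electronic energy, between the reactant and the product, each at its lowest located minimum and a reaction energy of -31.5 kcal/mol at ωB97X-D/def2-TZVP//B3LYP-D3(BJ)/def2-SVP in the gas phase, in electronic energy, between the reactant and the product, each at its lowest located minimum.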